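`[N-:7]=[N+:1]=[O:3].CC(C)(C)[CH:8]=[CH2:4]`

A tert-butyl group stands on C8 of the alkene, next to the methylene end C4, in the reaction `[N-:7]=[N+:1]=[O:3].CC(C)(C)[CH:8]=[CH2:4]>>CC(C)(C)[C@H:8]1[O:3][N:1]=[N:7][CH2:4]1`. As drawn, from left to right, this step is a 1,3-dipolar cycloaddition of nitrous oxide to an alkene. C8 also carries one hydrogen and is joined to C4 by the double bond. Nitrous oxide is an open chain of three atoms with N1 in the middle, a formal positive charge on N1, a formal negative charge on N7, and double bonds from N1 to both N7 and O3. The oxygen end takes C8 in the new bond O3-C8, and the terminal nitrogen takes C4 in the new bond N7-C4. C8-C4 drops to a single bond, and O3-N1 drops to a single bond. The product is a five-membered ring with no formal charges, and C8, bearing four different groups, is a stereocentre in it. Barriers are told in electronic energy, at B3LYP-D3(BJ)/def2-SVP; every barrier is taken from the separated molecules; every structure stays as optimised in the gas phase; a solvent model changes the energy alone. For this step a barrier of 21.6 kcal/mol in a conductor-like polarizable continuum model of acetonitrile stands beside one of 20.1 kcal/mol in the SMD (solvation model based on density) continuum model of acetonitrile; that makes a shift of -1.5 kcal/mol. Among the steps counted for the class, 284 in all, a median shift of -1.5 kcal/mol is found, and a span of -1.9 kcal/mol to -1.2 kcal/mol for eight of ten; this step belongs to those counted and lies within that span. Where a further step of this class comes in, take 1.5 kcal/mol off the value in the conductor-like model of acetonitrile, and the result estimates that step's barrier in the SMD model of acetonitrile; the margin that goes with the estimate is 0.4 kcal/mol, the span's greatest distance from the median; such a margin leaves each model's own error aside. For the step at hand, 21.6 kcal/mol less 1.5 kcal/mol gives 20.1 kcal/mol, the very value computed in the SMD model of acetonitrile, to the tenth; had nothing been taken off, 1.5 kcal/mol would lie between the two.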